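`COC[CH2:7][OH:8].COC[C:6](C)=[O:9]>>COC[CH:7]=[O:8].COC[C@@H:6](C)[OH:9]`

`C1CC1[CH2:7][OH:8].COC[C:6](C)=[O:9]>>C1CC1[CH:7]=[O:8].COC[C@@H:6](C)[OH:9]`

Taken from left to right as drawn, the one reaction is an uncatalysed transfer of two hydrogens from an alcohol to a carbonyl group and so is the other.

One group separates the two reactions: C7 carries a methoxymethyl group in the methoxymethyl member and a cyclopropyl ring in the cyclopropyl member. The left-hand side of each member pairs a primary alcohol with a ketone. In the alcohol, C7 bears O8, H8 is on that oxygen, and H7 is bonded to C7 itself. The ketone is the same molecule in both members: C6 is its carbonyl carbon, O9 its carbonyl oxygen, and it carries a methyl group and a methoxymethyl group of its own. The right-hand side of each member pairs an aldehyde, with C7 as its carbonyl carbon, with a secondary alcohol, and that alcohol is also identical in both members. The right-hand side has the new bonds H7-C6 and H8-O9, while H7-C7 and O8-H8 are gone. C7-O8 rises to a double bond and C6-O9 drops to a single bond. On both sides, the changed group is attached directly to C7, an atom whose bonds change: through its methylene carbon in the methoxymethyl member, through a ring carbon in the cyclopropyl member. It stands in the other molecule from C6 and O9.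

The four reaction energies are electronic energies, computed for the gas phase; for both members the reaction energy is taken between the separate, relaxed molecules of the two sides, right-hand side less left-hand side; lower means more negative or less positive, and a lower member is named only where the two differ by more than 1.0 kcal/mol; the same structures, those optimised at B3LYP-D3(BJ)/def2-SVP, are used at both levels. At B3LYP/def2-SVP the methoxymethyl member shows a reaction energy of 5.0 kcal/mol, the cyclopropyl member one of -2.8 kcal/mol; the two differ by 7.8 kcal/mol, with the cyclopropyl member the lower. The methoxymethyl member's reaction energy at B3LYP-D3(BJ)/def2-SVP amounts to 4.5 kcal/mol, the cyclopropyl member's to -3.0 kcal/mol; the difference comes to 7.5 kcal/mol, and the lower value belongs to the cyclopropyl member. On paper, the cyclopropyl member's reaction forwards and the methoxymethyl member's backwards add up to an exchange, whose energy is the cyclopropyl member's reaction energy less the methoxymethyl member's. The methoxymethyl member's reaction energy shifts by -0.5 kcal/mol between B3LYP/def2-SVP and B3LYP-D3(BJ)/def2-SVP; the cyclopropyl member's shifts by -0.2 kcal/mol; the difference reads -7.8 kcal/mol at B3LYP/def2-SVP and -7.5 kcal/mol at B3LYP-D3(BJ)/def2-SVP and so changes by 0.3 kcal/mol. For this class the count runs over 249 pairs, which draw on 225 reactions: a reaction energy shifts by 0.6 kcal/mol in the median, a difference by 0.2 kcal/mol (sizes only); eight in ten differences change by 0.4 kcal/mol at most; a lower member is named at B3LYP/def2-SVP in 162 pairs; at B3LYP-D3(BJ)/def2-SVP that member stays lower in 152, gives way in none, and the call is too close in 10; this pair was itself counted. If a further pair from the class is to be judged, the difference at B3LYP/def2-SVP is kept as the estimate at B3LYP-D3(BJ)/def2-SVP, with 0.4 kcal/mol either way covering eight cases out of ten; in 152 of the 162 ranked pairs the lower member stays the same; for a single reaction energy the median shift is 0.6 kcal/mol, two times the difference's 0.2 kcal/mol or more; the accuracy of either level is not what these counts test. The rule, applied to this pair, misses by 0.3 kcal/mol, within the 0.4 kcal/mol allowed; at B3LYP/def2-SVP as at B3LYP-D3(BJ)/def2-SVP, the lower reaction energy belongs to the cyclopropyl member.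

How often such an estimate holds was counted on some computed cases of the class; for further cases it may hold less often.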